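How do I reason through this step from the drawing alone, and how high is its barrier: `[OH:8][C@@](C1CC1)(c1sc2ccccc2n1)c1c(cc(cc1)C)C.c1cn(C)c[n+:6]1[C:7](C)=O.[O-:2]C(=O)C>>c1ccc2sc([C@](c3c(C)cc(C)cc3)(C3CC3)[O:8][C:7](=O)C)nc2c1.[OH:2]C(=O)C.Cn1cc[n:6]c1`?

Begin with the atoms. O8 carries H8, and the carbon bearing O8 also holds a benzothiazolyl ring, a cyclopropyl ring and a dimethylphenyl ring. C7 carries a methyl group and a doubly bonded oxygen, and it is joined to N6 of the five-membered methylimidazolium ring. N6 bears the formal positive charge. O2 is an oxygen of the acetate, which bears the formal negative charge. Comparing the two sides, two bonds form, O8-C7 and H8-O2, and two break, C7-N6 and O8-H8.

The change drawn is an acyl transfer from an acyl imidazolium ion to an alcohol, with a carboxylate taking the proton.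

Now to what a forecaster would expect from the structures. The forecaster reasoned that a very strong electrophile and an excellent leaving group should lower the barrier. The forecaster expected a tightly bound ion pair in the gas phase. It thought part of that attraction would have to be paid for at the saddle point. The three groups around O8 should keep the approach to C7 fairly long and raise the barrier moderately. The forecaster reasoned that a free alkoxide would be costly since an alcohol was less acidic than acetic acid. It expected H8 to sit nearer O2 than O8 at the saddle and to be slightly stretched beyond a normal hydroxyl bond. It reasoned that O8 would become nucleophilic only as it lost its proton. It expected a partial O8-C7 bond for that reason. It judged that the groups around O8 would argue against a very short contact.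

Let us look at the geometries. For the two bonds that break, the computation gives C7-N6 measuring 1.45 Å at the reactant end and O8-H8 at 1.00 Å at the reactant end of the path. For the two bonds that form, the optimised structures give O8-C7 measuring 1.37 Å at the product end of the path and H8-O2 at 0.98 Å at the path's end. Between those two pictures the calculation places lengths of 1.81 Å for O8-C7 and 1.04 Å for H8-O2 and 1.53 Å for C7-N6 and 1.49 Å for O8-H8 in the transition structure. For the new bond to the acetyl carbon, the guess of 1.75 Å for O8-C7 came out 0.06 Å too short. The forecast of 1.12 Å for H8-O2 was 0.08 Å too long.

How far has each bond changed? Here Wiberg bond orders were taken from GFN2-xTB. The two bonds that form carry an O8-C7 bond order of 0.47 at the saddle point and an H8-O2 bond order of 0.68. The two that break carry a C7-N6 bond order of 0.79 and an O8-H8 bond order of 0.15.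

That brings us to your question about the energy. The source of energies and geometries is a neural network potential, OrbMol v2. The potential aims to copy ωB97M-V/def2-TZVPD. A small network taught on like steps at the potential's target DFT level adjusted the electronic energies and left the geometries unchanged. For the energies, numbers mean gas-phase electronic energy, counted from the minimum on the reactant side; at the reactant end the molecules lie together as one complex. The calculation arrives at a barrier that comes to 13.9 kcal/mol. The blind forecast of 15.0 kcal/mol for the barrier lay 1.1 kcal/mol too high. The start is one located arrangement of the partners, in one conformer, which need not be the lowest.

Where does the step finish? The calculation reports a -3.1 kcal/mol reaction energy between the path's two minima, with the products still together as one complex. Zero-point energy is left out of the electronic energies, while a hydrogen moves in this step. At the end of this path the imidazole has left the carbon; a shallow tetrahedral adduct on the way is not ruled out at the reference level.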